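Take the drawing and ask what sits on or next to the atoms that react: `COC[N:5]=[N+:7]=[N-:1].C[C:8]1=[CH:2]C1>>COC[N:5]1[N:7]=[N:1][C@H:2]2C[C@@:8]12C`. The step drawn here, read from left to right, is a 1,3-dipolar cycloaddition of an azide to an alkene. What do you see on the left? The azide `COC[N:5]=[N+:7]=[N-:1]` is methoxymethyl azide: its chain of three nitrogens runs N5, N7, N1, with the positive formal charge on N7 and the negative one on N1. N5 carries a methylene carbon, and that carbon carries the methoxy group. Its partner, `C[C:8]1=[CH:2]C1`, is methylcyclopropene, a three-membered carbon ring. The double bond of that ring joins C8 and C2. C8 carries the methyl group, C2 carries a hydrogen, and a ring methylene links the two. And on the right? You find one bicyclic molecule, `COC[N:5]1[N:7]=[N:1][C@H:2]2C[C@:8]21C`. Two bonds form, N5-C8 and N1-C2. N5, N7, N1, C2 and C8 make up a five-membered ring. C8-C2 drops to a single bond, and it is the edge that this ring shares with the three-membered ring. N5-N7 drops to a single bond as well, and the formal charges on N7 and N1 are gone. C8 bears the methyl group, N5, C2 and the ring methylene; C2 bears its hydrogen, N1, C8 and that same methylene. One set of geometries, optimised at B3LYP-D3(BJ)/def2-SVP, serves both levels; each reaction energy is taken between the separate, relaxed molecules of the two sides; all energies are electronic energies in the gas phase. For this step the calculation gives a reaction energy of -54.1 kcal/mol at B3LYP-D3(BJ)/def2-SVP and of -56.1 kcal/mol at ωB97M-V/def2-TZVP; the shift is -2.0 kcal/mol. Among the 636 steps counted for this class, shifts run from -3.9 kcal/mol to -1.6 kcal/mol in eight cases of ten, with a median of -2.8 kcal/mol; this step is among those counted and lies inside that span. Given a further step of the class, take 2.8 kcal/mol off the value at B3LYP-D3(BJ)/def2-SVP, and the result estimates that step's reaction energy at ωB97M-V/def2-TZVP; 1.2 kcal/mol is the margin, that span's farthest reach from its median; it is the shift's spread that the margin measures: how near either level comes to the true value is another matter. For this step the rule yields -54.1 kcal/mol less 2.8 kcal/mol, that is -56.9 kcal/mol, against -56.1 kcal/mol at ωB97M-V/def2-TZVP, a gap of 0.8 kcal/mol, inside the margin.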